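How far does the barrier of this step move between the two calculations, and what should I allow for on a next step of the same class?

Start with what stands on and next to the reacting atoms in `C[N+:4]([C-:3](c1ccc(C(F)(F)F)cc1)[CH:5]=[CH2:7])=[CH2:9]>>C[N:4]1[C:3](c2ccc(C(F)(F)F)cc2)=[CH:5][CH2:7][CH2:9]1`. C3 carries a phenyl ring with a trifluoromethyl group para to C3. N4, its neighbour, carries a methyl group. C5 bears one hydrogen, and C7 and C9 are methylene ends with two hydrogens each.

The step drawn here, read from left to right, is a 1,5-electrocyclisation of a C-vinyl azomethine ylide.

Now read the reactant along its open chain. C9 is double-bonded to N4, N4 is singly bonded to C3, C3 is singly bonded to C5, and C5 is double-bonded to C7. The formal charges are drawn on two neighbouring atoms: plus on N4 and minus on C3. C9 and C7 are the two ends of this chain of five atoms, and these two ends have to join. The methyl group on N4 and the phenyl ring on C3 stay attached throughout and take part in none of the bond changes.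

Four bonds change. C9-C7 forms. N4-C9 drops to a single bond, C5-C7 drops to a single bond, and C3-C5 rises to a double bond. The product is a neutral five-membered ring of N4, C3, C5, C7 and C9: N4 now bears three single bonds and no charge, C3 keeps its phenyl ring and has its double bond to C5, and C7 and C9 are ring methylene groups.

Both barriers are electronic energies in the gas phase, counted from the reactant at its lowest located minimum, on geometries from B3LYP-D3(BJ)/def2-SVP. 0.0 kcal/mol: by so much this step's barrier moves from B3LYP/def2-SVP, 10.8 kcal/mol, to B3LYP-D3(BJ)/def2-SVP, 10.8 kcal/mol. In its class, 49 steps computed alike, the same change comes to -0.5 kcal/mol in the median and to between -1.0 kcal/mol and +0.1 kcal/mol in eight of ten: this step lies inside that span. A small median move, -0.5 kcal/mol: what counts on a next step of this class computed alike is the allowance, 0.6 kcal/mol around the barrier at B3LYP/def2-SVP with the median added: it held in eight of ten or more of these steps. This step's own sum, 10.3 kcal/mol, misses its barrier at B3LYP-D3(BJ)/def2-SVP by 0.5 kcal/mol: within the allowance; with nothing added the two barriers lie 0.0 kcal/mol apart; this step is itself among the 49 steps counted.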